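On seeing `C[C:7]1=[C:6](c2ccc(Br)cc2)[CH2:1]C[CH2:9]1>>C[C:7]1=[CH:9]C[CH:1]=[C:6]1c1ccc(Br)cc1.[H][H]`, the forecaster thought of two strong carbon-hydrogen bonds that must stretch at once. The step drawn here, read from left to right, is a loss of dihydrogen from a five-membered ring (a 1,4-elimination across the ring).

Reading the drawing, for my own later use. The ring has five members, all carbon, and it keeps that size from left to right. C6 and C7 share the ring double bond. The bromophenyl group is on C6 and the methyl group on C7, and both stay where they are. C1 is bonded to C6, C9 is bonded to C7, and one methylene joins C1 to C9 and stays a methylene. C1 and C9 each carry two hydrogens on the left, and each gives up one: H1 from C1, H9 from C9. What has to happen as drawn: H1-H9 forms, H1-C1 breaks and C9-H9 breaks. In the ring, C1-C6 rises to a double bond, C7-C9 rises to a double bond, and C6-C7 drops to a single bond. So the ring on the right has two double bonds, and the second product is a hydrogen molecule.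

Now the road the forecaster took from there. The forecaster reasoned that no polar driving force would help the step. It thought the two hydrogens would have trouble reaching each other comfortably in a five-membered ring. The forecaster judged the aryl group to stabilize the product a little. Some delocalization should also ease the partly formed pi system at the transition state. The bromine was thought to be a spectator. The forecaster argued that losing hydrogen from a simple cycloalkene would be uphill. It concluded that the transition state should look like the products and be late. Both carbon-hydrogen bonds should then stand well beyond a normal length. The hydrogen-hydrogen contact should be close to formed and a bit longer than in free hydrogen. The forecaster inferred a barrier and two lengths from this reasoning.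

Three things to check, then: how high, how long, how far along. The setting, unless another is named: electronic energy, ωB97M-V/def2-TZVP//B3LYP-D3(BJ)/def2-SVP, the gas phase, with a barrier measured from the minimum at the reactant end of the path. Start with the two ends of the path, where the calculation has a 32.0 kcal/mol reaction energy at ωB97M-V/def2-TZVP//B3LYP-D3(BJ)/def2-SVP in the gas phase, in electronic energy, between the minima at the two ends of the path. For the climb itself, the step comes out with a 64.7 kcal/mol barrier at ωB97M-V/def2-TZVP//B3LYP-D3(BJ)/def2-SVP in the gas phase, in electronic energy, above the minimum at the reactant end of the path. The blind forecast of 57.0 kcal/mol for the barrier in electronic energy above the minimum at the reactant end of the path at ωB97M-V/def2-TZVP//B3LYP-D3(BJ)/def2-SVP in the gas phase proved 7.7 kcal/mol too low.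

On to the carbon-hydrogen bonds, beginning from the reactant, which has H1-C1 at 1.11 Å at the reactant end of the path and C9-H9 at 1.11 Å. The optimised transition state has H1-C1 at 1.57 Å at the transition state. The forecast of 1.48 Å for H1-C1 proved 0.09 Å too short, which counts as a hit. The other leaving hydrogen sits with C9-H9 at 1.58 Å. H1-C1 at the transition state, 1.57 Å, and C9-H9, 1.58 Å, are about the same.

Between the two hydrogens, the transition state shows H1-H9 at 0.99 Å at the transition state. The forecast of 0.98 Å for H1-H9 proved 0.01 Å too short, which counts as a hit. The finished molecule has H1-H9 at 0.76 Å at the product end of the path.

Lengths are one view; electrons are the other. By bond order is meant the Wiberg bond order in the IAO basis, by charge the IAO charge, at B3LYP-D3(BJ)/def2-SVP. For the breaking pair, the bond order of H1-C1 at the transition state, 0.40, and that of C9-H9, 0.39, are about the same. The new bond stands beside them with H1-H9 with a bond order of 0.49 at the transition state. Around the ring, the transition state has C1-C6 with a bond order of 1.34, C7-C9 with a bond order of 1.38 and C6-C7 with a bond order of 1.40.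

Charges next, atom by atom, reactant beside transition state: a charge of 0.12 e on H1 at the reactant end of the path against a charge of 0.00 e on H1 at the transition state. The partner hydrogen shows a charge of 0.12 e on H9 at the reactant end of the path against a charge of 0.01 e on H9 at the transition state. The carbon holding H1 shows a charge of -0.24 e on C1 at the reactant end of the path against a charge of -0.16 e on C1 at the transition state. The carbon holding H9 shows a charge of -0.24 e on C9 at the reactant end of the path against a charge of -0.16 e on C9 at the transition state.

Last question: how far along is everything? As for the whole path, the path runs in one stage. Along the path C9-H9 and H1-C1 change together. At the transition state, C9-H9 and H1-C1 are about equally far along. H1-C1 stands at 58% of its change in bond order at the transition state, and C9-H9 stands at 59% of its change in bond order. H1-H9 stands at 49% of its change in bond order. The three forming and breaking bonds have made 55% of their change in bond order on average. The blind forecast that the transition state would be late does not hold: the saddle point is central.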